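Look at the two rings in front of you: `O=[c:1]1[o:3][c:9](-c2ccncc2)[n:4][s:6]1` and `O=[c:1]1[o:3][c:9](-c2ccccc2Cl)[n:4][s:6]1`. Each is a five-membered ring built from C1, O3, C9, N4 and S6. C1 carries the carbonyl oxygen, and C9 carries an aryl group. Which bonds must go? C9-O3 breaks and S6-C1 breaks. C1 and O3 leave as carbon dioxide, `O=C=O`, while C9, N4 and S6 stay with the aryl group, as in `[S-][N+]#Cc1ccncc1`.

What has been changed between the two members? The group on C9: 4-pyridyl in one, 2-chlorophenyl in the other. That group sits directly on an atom that loses a bond. The chlorine of the 2-chlorophenyl group stands on the ring carbon next to the one bonded to C9. The nitrogen of the 4-pyridyl group stands opposite that carbon.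

What would you forecast from the drawings alone? The forecaster expected C9 to become somewhat electron-poor as it turns nitrile-like. It reasoned that the electron-poor 4-pyridyl ring should be the less favourable group on that count. The forecaster thought that the ortho chlorine would twist its ring in the reactant and that ring opening would relieve this. The forecaster concluded that the 2-chlorophenyl member would have the lower barrier, and it guessed a figure for the gap.

Before any energy, the convention: unless something else is named, an energy here is an electronic energy at ωB97M-V/def2-TZVP on geometries from B3LYP-D3(BJ)/def2-SVP in the gas phase, and a barrier is counted from the reactant at its lowest located minimum. Now the order of the two members: the blind forecast that the 2-chlorophenyl member would have the lower barrier holds: the barrier in electronic energy above the reactant at its lowest located minimum at ωB97M-V/def2-TZVP//B3LYP-D3(BJ)/def2-SVP in the gas phase for the 2-chlorophenyl member, 38.3 kcal/mol, is lower than that for the 4-pyridyl member, 43.1 kcal/mol. The blind forecast of 1.5 kcal/mol for the gap by which the 2-chlorophenyl member would lie below the other, both barriers taken in electronic energy above the reactant at its lowest located minimum at ωB97M-V/def2-TZVP//B3LYP-D3(BJ)/def2-SVP in the gas phase, came out 3.3 kcal/mol too small. In the calculation, the barrier in electronic energy above the reactant at its lowest located minimum at ωB97M-V/def2-TZVP//B3LYP-D3(BJ)/def2-SVP in the gas phase of the 4-pyridyl member lies 4.8 kcal/mol above that of the 2-chlorophenyl member.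

Now look at each transition state, bond by bond. You need one more convention for talking about progress: the bond orders are of Wiberg's kind, in the IAO basis, at B3LYP-D3(BJ)/def2-SVP. Start with C9-O3, the bond at the carbon that bears the changed group. The two members are about the same in the C9-O3 distance, the mean share of their change in bond order that the two breaking bonds have made and the synchronicity, all at the transition state. Inside each member, how do the two breaking bonds stand to each other? C9-O3 is further along than S6-C1 at the transition state of the 4-pyridyl member, and at the transition state of the 2-chlorophenyl member, S6-C1 is less advanced than C9-O3. Where on the path do the two saddle points stand? The transition state is late in both members.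

Now S6-C1, the other bond that breaks. S6-C1 at the transition state of the 2-chlorophenyl member, 2.17 Å, is shorter than that bond at the transition state of the 4-pyridyl member, 2.24 Å. Does the barrier go along with the S6-C1 distance at the transition state in this pair? In this pair the lower barrier in electronic energy above the reactant at its lowest located minimum at ωB97M-V/def2-TZVP//B3LYP-D3(BJ)/def2-SVP in the gas phase goes with the shorter S6-C1 distance at the transition state.

Next, the end of the step, with the two products apart. The reaction energy in electronic energy between the separate, relaxed molecules of the two sides at ωB97M-V/def2-TZVP//B3LYP-D3(BJ)/def2-SVP in the gas phase for the 4-pyridyl member, 22.5 kcal/mol, is higher than that for the 2-chlorophenyl member, 17.9 kcal/mol. Finally, the barrier in electronic energy above the reactant at its lowest located minimum at B3LYP-D3(BJ)/def2-SVP in the gas phase for the 2-chlorophenyl member, 31.0 kcal/mol, is lower than that for the 4-pyridyl member, 34.8 kcal/mol.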